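I start with what the forecaster could see. It had the two structures, the list of bonds that change, and the chair shape of the path. It had no number from any calculation. I want to hold myself to the same view for a moment.

The reactant is `C=COC/C=C/C(F)(F)F`. The product is `C=C[C@H](CC=O)C(F)(F)F`. With labels the step reads `FC(F)(F)/[CH:9]=[CH:1]/[CH2:3][O:5][CH:6]=[CH2:2]>>FC(F)(F)[C@@H:9]([CH2:2][CH:6]=[O:5])[CH:1]=[CH2:3]`. Six atoms make the reacting ring: C2, C6, O5, C3, C1 and C9. C2-C9 forms. O5-C3 breaks. C6-O5 rises to a double bond, and so does C3-C1. C2-C6 drops to a single bond, and so does C1-C9. The trifluoromethyl group stands on C9, the carbon that takes the new bond. That is all the drawing tells me.

Now the forecaster's reasoning. The forecaster reasoned that the trifluoromethyl group would pull electrons out of the alkene next to it. It reasoned that the vinyl ether end would be the complementary partner, so that bond making should be somewhat easier than in the unsubstituted parent. The forecaster assumed that the group would cost nothing extra in the chair. The barrier was therefore expected to lie a little below the parent's. On geometry, the forecaster pictured the carbon-oxygen bond as already stretched while the new carbon-carbon bond would still be long. It judged that both bonds should stand roughly midway between their two ends, and it concluded that the transition state would be central.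

I commit to that picture and turn to the calculation. Geometry comes before energy. The bond to be broken starts with O5-C3 at 1.42 Å at the reactant end of the path. The bond to be made ends with C2-C9 at 1.54 Å at the product end of the path. Between them, the calculation gives lengths of 2.33 Å for C2-C9 and 1.90 Å for O5-C3 at the transition state.

How far has each bond changed there? A word on terms: by bond order is meant the Wiberg bond order in the IAO basis, by charge the IAO charge, at B3LYP-D3(BJ)/def2-SVP. The calculation gives a bond order of 0.32 for C2-C9 at the transition state and a bond order of 0.45 for O5-C3. In terms of progress, C2-C9 has covered 32% of the way to its product bond order, and O5-C3 has covered 53% of the way to its product bond order. On the pair, the two forming and breaking bonds have made 42% of their change in bond order on average. The calculation also gives a synchronicity of 0.76 at the transition state. As for the course of the path, the path runs in one stage.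

Does oxygen take up charge on the way? The calculation gives -0.33 e on O5 at the reactant end of the path and then -0.40 e on O5 at the transition state.

Now I need the height. The convention comes once: unless something else is named, an energy here is an electronic energy at ωB97M-V/def2-TZVP on geometries from B3LYP-D3(BJ)/def2-SVP in the gas phase, and a barrier is counted from the reactant at its lowest located minimum. The calculation gives a barrier of 34.9 kcal/mol in electronic energy above the reactant at its lowest located minimum at ωB97M-V/def2-TZVP//B3LYP-D3(BJ)/def2-SVP in the gas phase. For the whole step it gives a reaction energy of -17.9 kcal/mol in electronic energy between the separate, relaxed molecules of the two sides at ωB97M-V/def2-TZVP//B3LYP-D3(BJ)/def2-SVP in the gas phase. How does the choice of functional show up? The calculation finds that on this one geometry the barrier in electronic energy above the reactant at its lowest located minimum in the gas phase comes to 29.5 kcal/mol at B3LYP-D3(BJ)/def2-SVP, 31.6 kcal/mol at PBE0-D3(BJ)/def2-TZVP, 35.9 kcal/mol at ωB97M-V/def2-SVP, 35.5 kcal/mol at ωB97X-D/def2-TZVP and 34.9 kcal/mol at ωB97M-V/def2-TZVP. And the surroundings? The calculation finds that going from the gas phase to a conductor-like polarizable continuum model of toluene at B3LYP-D3(BJ)/def2-SVP, in electronic energy, moves the barrier by 0.4 kcal/mol, which counts as about the same. For the second medium, going from the gas phase to a conductor-like polarizable continuum model of acetonitrile at B3LYP-D3(BJ)/def2-SVP, in electronic energy, moves the barrier by 0.7 kcal/mol, which counts as about the same.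

I go through the guesses one at a time. On the new bond, the blind forecast of 2.25 Å for C2-C9 at the transition state came out 0.08 Å too short, which counts as a hit. On the bond that opens, the forecast of 1.95 Å for O5-C3 came out 0.05 Å too long, which counts as a hit. On the place of the saddle point, the blind forecast that the transition state would be central holds: this is a central transition state. On the height, the blind forecast of 26.0 kcal/mol for the barrier in electronic energy above the reactant at its lowest located minimum at ωB97M-V/def2-TZVP//B3LYP-D3(BJ)/def2-SVP in the gas phase came out 8.9 kcal/mol too low.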